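How high is the barrier for the step below, in which a rhodium centre meets an aromatic carbon held on its own nitrogen ligand? The drawing sets out the case: `[Rh+2:5]<-1<-2<-3<-4(<-[c]5(C)[c]4([c]1(C)[c-]3([c]25C)C)C)(<-[n:3]1cc2cccnc2cc1-c1cccc([cH:1]1)C)[O:4]C(C(C)(C)C)=[O:6]>>[Rh+2:5]<-1<-2<-3<-4<-5(<-[c]6([c]1([c]2([c-]3([c]64C)C)C)C)C)([c:1]1c(C)cccc1-c1[n:3]5cc2c(c1)nccc2)<-[O:4]=C([OH:6])C(C)(C)C`

What happens here is a carbon-hydrogen cleavage at rhodium in which a bound carboxylate takes the hydrogen. The ligands of Rh5 at the start include pentamethylcyclopentadienyl and pivalate. The origin of the energies and structures is OrbMol v2, which is a neural network potential. Of the carboxylate, O4 sits on the metal, while its partner O6 stands free. A third ligand joins through N3, a ring nitrogen of two fused six-membered rings, with a second nitrogen in the other ring. The carbon beside N3 bears a benzene ring, and in that ring C1, with H1 on it, lies between the carbon joined to the fused system and a carbon bearing a methyl group.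

In the drawing Rh5-C1 and H1-O6 form while C1-H1 breaks. The new link at C1 closes a five-membered ring of Rh5, N3, two carbons and C1. O6 ends as the hydroxyl oxygen of a carboxylic acid that stays on the metal through O4.

The drawing leaves several matters open. Does C1 reach the metal before H1 has left it, or only afterwards? Does H1 pass to O6 along a line, or along a bent path? Does O4 keep its hold on Rh5 while its partner takes the hydrogen? And what angles does the metal show around C1?

At the start C1 touches Rh5, though the drawing shows no bond. In the first minimum Rh5-C1 is 2.53 Å, at the transition state 2.20 Å, in the second minimum 2.05 Å. The hydrogen in transit is then followed from both of its partners. In the first minimum C1-H1 is 1.10 Å, at the transition state 1.35 Å, and H1-O6 is 1.30 Å in the transition state and 0.99 Å in the second minimum. At the saddle point the angle C1-H1-O6 comes to 168°. At the transition state Rh5-O4 stands at 2.10 Å; it is 2.05 Å in the first minimum and 2.16 Å in the second minimum. At the metal, the angles take N3 and O4 as the partners of C1. At the transition state the angle N3-Rh5-C1 is 77°, in the second minimum 79°, and the angle O4-Rh5-C1 is 100° at the saddle point.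

The energies rest on a stated frame. The complex bears a single positive charge, and the counterion was left out. Opening the carboxylate chelate comes before this step and is not in the barrier. OrbMol v2 imitates ωB97M-V/def2-TZVPD; a small network taught at this level on similar steps corrected its electronic energies. The electronic energies hold no zero-point energy, and a hydrogen moves in this step. Numbers mean gas-phase electronic energy, measured from the first minimum. The step requires a climb of 7.4 kcal/mol to the saddle point. The path was traced from a single initial conformer. Counted from the start, the final form is 6.1 kcal/mol lower. The second minimum, with the acid on the metal, faces 13.5 kcal/mol for the reverse step. Only this step of the cycle was computed.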